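The forecaster saw the drawn structures, the list of bonds that change and the question asked; no energy, length or bond order from any calculation was available to it. The structures are these. The reactants are `O[CH:1]=[O:6]` and `C[CH:8](C)[CH2:9][NH2:4]`, and the products are `C[CH:8](C)[CH:1](O)[OH:6]` and `[NH:4]=[CH2:9]`. Read side by side, they show that C8-C1 forms and H4-O6 forms, while C8-C9 breaks and N4-H4 breaks. C9-N4 rises to a double bond, and C1-O6 drops to a single bond. The reacting atoms C1, O6, H4, N4, C9 and C8 make up a ring of six atoms at the transition state.

From these drawings the forecaster reasoned toward a large barrier on three grounds. It reasoned that a carbon-carbon single bond would have to be cleaved while an unactivated secondary alkyl carbon is handed over. It thought that the acid carbonyl carbon should be a poor electrophile because the hydroxyl group would donate into it. It also expected the carbon that bears the two methyl groups to be hard to approach. The forecaster judged that some stabilisation between the two partners at the transition state should take a little off the figure.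

On the hydrogen, the forecaster argued that its transfer would be the easy part and that the exchange of the carbon-carbon bonds would carry the cost. It pictured negative charge building on O6 as C8 attacks C1, and it reasoned that this charge would pull H4 toward the oxygen. It thought that N4 would take on imine character, which should make H4 acidic. The forecaster expected the reaction to cost energy overall, and it inferred that H4 would be largely on O6 at the transition state. The new bond to oxygen should then be only a little stretched against a normal hydroxyl bond, and the forecaster expected the old bond to nitrogen to be stretched beyond bonding distance. With these lengths and the energy cost, the forecaster concluded that the transition state would be late.

The energies are electronic energies at B3LYP-D3/TZVP in the gas phase, each side as the set optimised it, each molecule on its own: the energies and the saddle point come from the RGD1 data set, which assigned the saddle point to this reaction with a trained classifier and reports no path followed from it at a DFT level. Ours are the bond orders (Wiberg, IAO basis) and the IAO charges, at B3LYP-D3(BJ)/def2-SVP on the set's geometries.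

The hydrogen comes up next, at its new partner. The optimised saddle point has H4-O6 at 1.61 Å at the transition state, with an H4-O6 bond order of 0.15. For this contact, the forecast of 1.10 Å for H4-O6 was 0.51 Å too short. At the nitrogen side the same structure shows N4-H4 at 1.05 Å and an N4-H4 bond order of 0.74. The forecast of 1.45 Å for N4-H4 was 0.40 Å too long.

The two carbon-carbon bonds are the other part of the ring. The saddle point geometry places C8-C1 at 2.12 Å and C8-C9 at 2.45 Å. In bond orders, the bond order of C8-C1 at the transition state, 0.46, is larger than that of H4-O6, 0.15, and the bond order of C8-C9 at the transition state, 0.29, is smaller than that of N4-H4, 0.74. The two bonds that only change their order stand at a C9-N4 bond order of 1.54 at the transition state and a C1-O6 bond order of 1.47.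

How far has each bond come? On the carbon bonds: C8-C1 has made 48% of its change in bond order, and C8-C9 has made 70% of its change in bond order. On the bonds to hydrogen: H4-O6 has made 17% of its change in bond order, and N4-H4 has made 21% of its change in bond order. Set against each other, at the transition state, C8-C1 is further along than H4-O6, and at the transition state, C8-C9 is further along than N4-H4. Over the whole ring, the four forming and breaking bonds have made 39% of their change in bond order on average at the transition state. As to the position of the saddle point, the blind forecast that the transition state would be late does not hold: the saddle point is early.

The energies remain. Between the two sides the calculation finds a 16.7 kcal/mol reaction energy. The back reaction has a 51.7 kcal/mol reverse barrier above the separate products. In the forward direction the data set has a 68.4 kcal/mol barrier above the separate reactants. Regarding that height, the blind forecast of 75.0 kcal/mol for the barrier was 6.6 kcal/mol too high. A second calculation, at the more reliable ωB97M-V/def2-TZVP//B3LYP-D3(BJ)/def2-SVP and with each molecule at its lowest located minimum, gives this step a forward barrier of 80.5 kcal/mol. That calculation also gives this step a reaction energy of +21.2 kcal/mol.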